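What is the barrier of the step `c1c(Cl)cc(cc1Cl)[C@H](O[C@H]1CCC[N:6]([C@H]1c1ccccc1)C)CO.[Br:3][CH2:1]C=C>>C=C[CH2:1][N@@+:6]1(C)CCC[C@H](O[C@H](CO)c2cc(Cl)cc(Cl)c2)[C@@H]1c1ccccc1.[Br-:3]`, and which different numbers can its one saddle point carry?

N6 is a ring nitrogen that carries a methyl group, and the ring carbon next to it carries a phenyl group. C1 is a methylene carbon that carries Br3 and a vinyl group. On the product side N6 has four bonds to carbon and a formal positive charge, and Br3 stands alone as bromide. The N6-C1 bond forms and the C1-Br3 bond breaks. The step is a displacement of halide from an alkyl halide by a tertiary amine.

How high is the saddle point? What becomes of that number when the kind of energy changes, and what becomes of it when the zero of the count moves?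

Throughout, the scale is gas-phase electronic energy, from the separated molecules, except where stated. Both energies and geometries come from a neural network potential, OrbMol v2. The calculation shows a 17.7 kcal/mol barrier above the isolated molecules, in electronic energy. A single starting conformer underlies the barrier.

The next kind of energy here is free energy, with low modes treated after Grimme. That treatment places what each vibration contributes between that of an oscillator and that of a free rotor, the softer the vibration, the closer to the rotor. In free energy (1 atm, 298 K, Grimme's treatment of low modes), the barrier from the separated molecules lies 14.6 kcal/mol above its value in electronic energy. Computed this way, the step has a 32.3 kcal/mol barrier above the separate molecules, in free energy.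

From where is the barrier counted: the separated molecules, or the pair that the two partners form? Each number in this answer belongs to the one saddle point. The electronic barrier is 7.1 kcal/mol higher from the partners' complex than from the separate molecules. The step then has a 24.8 kcal/mol barrier above the complex of the two partners, in electronic energy. The free-energy counterpart is a 26.2 kcal/mol barrier above the complex of both partners, in free energy. The potential was trained to match ωB97M-V with def2-TZVPD.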